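Which bonds change when this vinyldiazo ester closes to a ring, and what should I allow for on its barrier from one kind of calculation to another?

Start with the groups that sit on the reacting atoms, which you can read from the reaction as drawn: `COC(=O)[C:3](/[CH:7]=[CH:9]/c1cccc([N+](=O)[O-])c1)=[N+:6]=[N-:1]>>COC(=O)[C:3]1=[CH:7][C@@H:9](c2cccc([N+](=O)[O-])c2)[N:1]=[N:6]1`. As drawn, from left to right, this step is a 1,5-electrocyclisation of a vinyldiazo compound to a 3H-pyrazole.

At one end of the chain stands C3, which carries the methyl ester group and is joined to C7 by a single bond. C3 also bears the diazo unit: N6 is the central nitrogen, with the formal plus charge, and N1 is the terminal nitrogen, with the formal minus charge. At the other end stands C9, which carries one hydrogen and a phenyl ring with a nitro group in the meta position. Between them lies C7, which carries one hydrogen and no other substituent and shares the carbon-carbon double bond with C9.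

Now follow the chain of five atoms, N1, N6, C3, C7 and C9, and join its two ends. One bond forms, C9-N1, between the terminal nitrogen and the carbon with the nitrophenyl ring. No bond breaks. C9-C7 and C3-N6 each drop to a single bond, and C7-C3 rises to a double bond.

The product has a new five-membered ring, and both formal charges are gone. C9 is now a stereocentre, bearing its hydrogen, the nitrophenyl ring and N1, while C3 still carries the ester group.

On geometries from B3LYP-D3(BJ)/def2-SVP throughout: electronic energies in the gas phase, with barriers from the reactant at its lowest located minimum. This step's barrier reads 29.2 kcal/mol at B3LYP/def2-SVP and 28.2 kcal/mol at B3LYP-D3(BJ)/def2-SVP, a move by -1.0 kcal/mol. In its class, 57 steps computed alike, the same change comes to -0.3 kcal/mol in the median and to between -0.8 kcal/mol and -0.1 kcal/mol in eight of ten: this step lies under the lower end of that span. Between B3LYP/def2-SVP and B3LYP-D3(BJ)/def2-SVP the class's median move is small, -0.3 kcal/mol: on a next step of this class computed alike it is the allowance that counts: 0.5 kcal/mol around the barrier at B3LYP/def2-SVP with the median added, as in eight of ten or more of these steps. This step's own sum, 28.9 kcal/mol, misses its barrier at B3LYP-D3(BJ)/def2-SVP by 0.7 kcal/mol: more than the allowance; without the median added the miss is 1.0 kcal/mol; this step is itself among the 57 steps counted.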